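Five atoms make up the ring in which the bonds change, and the drawn reaction names them: `[CH2:5]=[NH+:1][CH2-:3].CC/[CH:4]=[CH:7]/C>>CC[C@@H:4]1[CH2:3][NH:1][CH2:5][C@H:7]1C`. As drawn, from left to right, this step is a 1,3-dipolar cycloaddition of an azomethine ylide to an alkene.

What has to be known first is which atoms meet. In the azomethine ylide, C3 and C5 stand on either side of N1, with a formal positive charge on N1 and a formal negative charge on C3. In the alkene, C4 and C7 are doubly bonded to each other, C4 carrying the ethyl group and C7 the methyl group. Two bonds form, C5-C7 and C3-C4. C5-N1 drops to a single bond. C7-C4 drops to a single bond. The saddle point on this path has the exo shape, with the methyl group as the reference.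

How high does that saddle point stand? A sceptic asks a prior question: high in what? One saddle point can be quoted as several numbers, all correct. Which kind of energy is meant, and for which standard state?

The convention needs stating before any number: unless the sentence names something else, read every energy as electronic energy at ωB97M-V/def2-TZVP on geometries from B3LYP-D3(BJ)/def2-SVP in the gas phase and every barrier as measured from the separated molecules. The saddle point has a barrier of 2.5 kcal/mol in electronic energy above the separated molecules at ωB97M-V/def2-TZVP//B3LYP-D3(BJ)/def2-SVP in the gas phase. That figure describes nuclei at rest. What do the vibrations of the molecules change? The first correction brings a barrier of 4.4 kcal/mol in electronic energy with zero-point energy above the separated molecules at ωB97M-V/def2-TZVP//B3LYP-D3(BJ)/def2-SVP in the gas phase. Thermal terms are the next thing to ask about, and here the step has a barrier of 3.5 kcal/mol in enthalpy above the separated molecules at ωB97M-V/def2-TZVP//B3LYP-D3(BJ)/def2-SVP in the gas phase.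

The free energy of activation is the difference in Gibbs free energy between the saddle point and the separated reactants in their standard state, the quantity that enters the rate of the step. The step carries a barrier of 16.2 kcal/mol in free energy (harmonic, 1 atm) above the separated molecules at ωB97M-V/def2-TZVP//B3LYP-D3(BJ)/def2-SVP in the gas phase. Which treatment of the low modes lies beneath that number? Swapping the treatment leads to a barrier of 16.5 kcal/mol in free energy (low modes after Grimme, 1 atm) above the separated molecules at ωB97M-V/def2-TZVP//B3LYP-D3(BJ)/def2-SVP in the gas phase.

A last question concerns the standard state. On the concentration scale, the harmonic treatment gives a barrier of 14.3 kcal/mol in free energy (harmonic, 1 M) above the separated molecules at ωB97M-V/def2-TZVP//B3LYP-D3(BJ)/def2-SVP in the gas phase. The other treatment of the low modes gives a barrier of 14.6 kcal/mol in free energy (low modes after Grimme, 1 M) above the separated molecules at ωB97M-V/def2-TZVP//B3LYP-D3(BJ)/def2-SVP in the gas phase.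

Where does the step lead? The drawn product is a ring of five atoms, C4, C3, N1, C5 and C7, with the ethyl group on C4 and the methyl group on C7. The ring closure has a reaction energy that comes to -68.1 kcal/mol in electronic energy between the minima at the two ends of the path at ωB97M-V/def2-TZVP//B3LYP-D3(BJ)/def2-SVP in the gas phase. The path has a reaction energy that comes to -60.1 kcal/mol in electronic energy between the minima at the two ends of the path at B3LYP-D3(BJ)/def2-SVP in the gas phase.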